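`Br[C:7]#[N+:8][O-:5].CC/[CH:9]=[CH:4]/[N+](=O)[O-]`

Student: How high is the barrier of this cycloaddition, and what does the number depend on?

Tutor: Begin with the bonds. C7-C9 forms and O5-C4 forms; these two new bonds join `Br[C:7]#[N+:8][O-:5]` to `CC/[CH:9]=[CH:4]/[N+](=O)[O-]`. In the drawn structures C7-N8 drops to a double bond, and C9-C4 drops to a single bond. C7 carries the bromine, C9 carries the ethyl group, and C4 carries the nitro group. Follow the atoms round: O5 is bonded to N8, N8 to C7, C7 to C9, C9 to C4, and C4 back to O5, so a ring closes. The product is `CC[C@@H:9]1[C:7](Br)=[N:8][O:5][C@H:4]1[N+](=O)[O-]`. At the saddle point the reacting atoms form a ring of five atoms, the same five labels that you have just walked through.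

Now to your question. A barrier is always a barrier at some level of theory, so I have to tell you how the energies are counted. Here the level is B3LYP-D3(BJ)/def2-SVP in the gas phase and the energies are given in electronic energy, unless something else is named; a barrier is counted from the separated molecules. The saddle point and the minima on both sides were optimised at that level; the two other levels are single points on those structures.

That leaves two things open. What does a change of basis set, with the same functional kept, do to this barrier? And what does a change of functional, with the same basis set kept, do to it?

Take the basis set to begin with: set against B3LYP-D3(BJ)/def2-SVP, B3LYP-D3(BJ)/6-31G(d)//B3LYP-D3(BJ)/def2-SVP lowers the barrier, counted from the separated molecules, by 2.3 kcal/mol, both in electronic energy in the gas phase.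

Then the other functional: set against B3LYP-D3(BJ)/def2-SVP, ωB97X-D/def2-SVP//B3LYP-D3(BJ)/def2-SVP raises the barrier, counted from the separated molecules, by 4.8 kcal/mol, both in electronic energy in the gas phase.

With the shifts in hand, you can read the barriers themselves, taken in the same order of levels: with the saddle point and the minima on both sides kept as optimised at B3LYP-D3(BJ)/def2-SVP, the barrier in electronic energy above the separated molecules in the gas phase comes to 5.5 kcal/mol at B3LYP-D3(BJ)/def2-SVP, 3.2 kcal/mol at B3LYP-D3(BJ)/6-31G(d) and 10.3 kcal/mol at ωB97X-D/def2-SVP.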